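Faced with `C(F)(F)(F)c1c[n:9]cc(OC[C@@H]2CCCN2C)c1.[CH2:6]([Br:8])C=C>>C(c1c[n+:9]([CH2:6]C=C)cc(c1)OC[C@@H]1CCCN1C)(F)(F)F.[Br-:8]`, the forecaster pictured the lone pair of the ring nitrogen N9 attacking C6 from the rear while bromide leaves. The change drawn is a halide displacement at carbon by the ring nitrogen of a pyridine-type ring. The forecaster reasoned that two neutral molecules would become an ion pair. It argued that only the attraction within that pair would stabilise the separation of charge. The forecaster expected the transition state to carry substantial charge with no other help. That should raise the barrier and should leave the carbon-bromine bond strongly stretched and the new nitrogen-carbon bond fairly advanced. The vinyl group next to C6 was thought to stabilise the nearly planar carbon through overlap with its partly empty orbital. This overlap should lower the barrier slightly and loosen the transition state. The trifluoromethyl group meta to N9 was expected to lower the nucleophilicity of the nitrogen and to destabilise the developing positive charge. The forecaster assumed that the ether oxygen would be unable to donate to N9 from its meta position and would be weakly withdrawing by induction. Both effects should raise the barrier and should push the transition state later. The forecaster judged that the side chain with its basic amine might give the polarised partners some stabilisation. It reasoned that attractive contact between the partners should also lower the figure for the barrier. The forecaster concluded with a figure for the barrier and a length for each of the two changing bonds.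

OrbMol v2 (a neural network potential) yielded energies and coordinates. Gas-phase electronic energy is meant, measured from the isolated molecules, unless said otherwise. The calculation yields a barrier of 25.5 kcal/mol. The blind forecast of 20.0 kcal/mol for the barrier lies 5.5 kcal/mol under the calculated value. The charges and the Wiberg bond orders were taken from GFN2-xTB. The two changing bonds carry an N9-C6 bond order of 0.40 at the transition state and a C6-Br8 bond order of 0.41. On the bromine side the geometries offer C6-Br8 measuring 1.96 Å at the reactant end and C6-Br8 measuring 2.59 Å at the saddle point. The forecast of 2.50 Å for C6-Br8 is 0.09 Å shorter than the calculated value. On the nitrogen side the optimised structures have N9-C6 of length 1.48 Å at the path's end and N9-C6 measuring 1.91 Å in the transition state. The forecast of 2.05 Å for N9-C6 is 0.14 Å longer than the calculated value. The path started from a single initial conformer. The potential approximates ωB97M-V with def2-TZVPD.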